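The structures as drawn, `n1c(nc(cc1Nc1[c:3](c(cc(c1)Cl)Cl)[O-:4])C)N.[CH3:5][Br:8]>>N(c1cc(nc(n1)N)C)c1cc(Cl)cc([c:3]1[O:4][CH3:5])Cl.[Br-:8]`, place a formal negative charge on O4, which sits on the ring carbon C3 of the substrate. One ring neighbour of C3 carries a chlorine. The other carries the nitrogen that joins this ring to a pyrimidine ring bearing a methyl group and an amino group. A second chlorine sits on the ring carbon opposite C3. In the bromomethane, C5 carries three hydrogens and Br8. One bond forms, O4-C5, and one breaks, C5-Br8. The drawing shows an SN2 attack on an alkyl halide by an aryloxide.

The forecaster reasoned that charge on O4 would be spread into the ring and drained by the two chlorines. It thought the neighbouring amine hydrogen could stabilise the anion further. It argued that this oxygen would have to shift charge onto the departing bromine. The forecaster concluded that the barrier should stand above that of small alkoxides. It expected a strong carbon-oxygen bond to replace a weak carbon-bromine bond, and it thought the step would release energy. The transition state should then be somewhat early to central, with the forming bond long and the breaking bond stretched beyond its normal length.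

OrbMol v2 (a neural network potential) provided both geometries and energies. Gas-phase free energy (low modes after Grimme, 298 K, 1 atm) is meant, counted from the partners' complex, unless said otherwise.

Consider the geometry next. On the reactant side, the bromomethane has a C5-Br8 distance of 1.96 Å at the path's start. The saddle point shows lengths of 1.99 Å for O4-C5 and 2.41 Å for C5-Br8 at the transition state. The product has an O4-C5 length of 1.46 Å at the path's product end. The blind forecast of 2.03 Å for O4-C5 at the transition state is 0.04 Å longer than the calculated value. For the breaking bond, the forecast of 2.32 Å for C5-Br8 is 0.09 Å shorter than the calculated value.

How far have the bonds changed in this one structure? GFN2-xTB provided both the charges and the Wiberg bond orders. The saddle point carries O4-C5 with a bond order of 0.33 at the transition state, beside C5-Br8 with a bond order of 0.56. At the ring carbon, the calculation gives C3-O4 with a bond order of 1.30.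

Which partner supplies charge here? The substrate has given up charge at the saddle point, and the bromomethane has taken up charge at the saddle point.

How high is the step? The calculation arrives at a barrier that comes to 17.7 kcal/mol. The blind forecast of 15.0 kcal/mol for the barrier lies 2.7 kcal/mol under the calculated value. The path was followed from a single initial conformer. The potential aims to copy ωB97M-V/def2-TZVPD.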